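Bonds to make in `COC(=O)[N:2]=[N+:9]=[N-:8].COB(OC)[CH:4]=[CH2:6]>>COB(OC)[C@@H:4]1[N:2](C(=O)OC)[N:9]=[N:8][CH2:6]1`: N2-C4 and N8-C6. No atom pair comes apart as drawn. N2-N9 drops to a single bond. C4-C6 drops to a single bond. As drawn, from left to right, this step is a 1,3-dipolar cycloaddition of an azide to an alkene.

I read the partners. C4 carries the boron atom with its two methoxy groups. C6 is the methylene end. N2 carries the methoxycarbonyl group. The new ring as drawn holds C4, N2, N9, N8 and C6, so it has five atoms. At the saddle point the reacting atoms also form a ring of five atoms.

Now I fix where the structures come from. The saddle point and the minima on both sides were optimised at B3LYP-D3(BJ)/def2-SVP, in gas phase. Every other level here is a single point on those geometries. How high is the barrier at the level of the geometry? What does each other level give for this same saddle point? How large is each shift?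

What follows is electronic energy at B3LYP-D3(BJ)/def2-SVP in the gas phase, with each barrier counted from the separated molecules, wherever nothing else is named. I start at home, with a barrier of 8.9 kcal/mol at B3LYP-D3(BJ)/def2-SVP in the gas phase, in electronic energy, above the separated molecules. For the step as a whole I write down a reaction energy of -31.4 kcal/mol at B3LYP-D3(BJ)/def2-SVP in the gas phase, in electronic energy, between the separate, relaxed molecules of the two sides.

I go to another functional on the same basis set. The saddle point now stands at a barrier of 9.3 kcal/mol at PBE0-D3(BJ)/def2-SVP//B3LYP-D3(BJ)/def2-SVP in the gas phase, in electronic energy, above the separated molecules. The two sides of the step are separated by a reaction energy of -39.0 kcal/mol at PBE0-D3(BJ)/def2-SVP//B3LYP-D3(BJ)/def2-SVP in the gas phase, in electronic energy, between the separate, relaxed molecules of the two sides. With B3LYP-D3(BJ)/def2-SVP as the reference, PBE0-D3(BJ)/def2-SVP//B3LYP-D3(BJ)/def2-SVP moves the barrier, counted from the separated molecules, by no more than 0.4 kcal/mol, in electronic energy in the gas phase: the two values count as about the same.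

One functional remains, with three basis sets. I take them one at a time.

The first brings a barrier of 13.9 kcal/mol at M06-2X/6-31G(d)//B3LYP-D3(BJ)/def2-SVP in the gas phase, in electronic energy, above the separated molecules. Beside it I put a reaction energy of -38.0 kcal/mol at M06-2X/6-31G(d)//B3LYP-D3(BJ)/def2-SVP in the gas phase, in electronic energy, between the separate, relaxed molecules of the two sides. With B3LYP-D3(BJ)/def2-SVP as the reference, M06-2X/6-31G(d)//B3LYP-D3(BJ)/def2-SVP gives a barrier, counted from the separated molecules, that is 5.0 kcal/mol higher, in electronic energy in the gas phase.

On to the second basis set, which brings a barrier of 16.6 kcal/mol at M06-2X/6-311+G(d,p)//B3LYP-D3(BJ)/def2-SVP in the gas phase, in electronic energy, above the separated molecules. The step as a whole comes with a reaction energy of -33.0 kcal/mol at M06-2X/6-311+G(d,p)//B3LYP-D3(BJ)/def2-SVP in the gas phase, in electronic energy, between the separate, relaxed molecules of the two sides. With B3LYP-D3(BJ)/def2-SVP as the reference, M06-2X/6-311+G(d,p)//B3LYP-D3(BJ)/def2-SVP gives a barrier, counted from the separated molecules, that is 7.7 kcal/mol higher, in electronic energy in the gas phase.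

The third basis set remains. Here I note a barrier of 19.8 kcal/mol at M06-2X/def2-TZVP//B3LYP-D3(BJ)/def2-SVP in the gas phase, in electronic energy, above the separated molecules. Its partner for the whole step is a reaction energy of -29.5 kcal/mol at M06-2X/def2-TZVP//B3LYP-D3(BJ)/def2-SVP in the gas phase, in electronic energy, between the separate, relaxed molecules of the two sides. With B3LYP-D3(BJ)/def2-SVP as the reference, M06-2X/def2-TZVP//B3LYP-D3(BJ)/def2-SVP gives a barrier, counted from the separated molecules, that is 10.9 kcal/mol higher, in electronic energy in the gas phase.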